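Which bonds have to be made and broken in `C[Si](C)(C)[CH:5]=[N+:2]=[N-:9].COC(=O)C[C:6]#[CH:1]>>COC(=O)C[C:6]1=[CH:1][C@H:5]([Si](C)(C)C)[N:2]=[N:9]1`? Two bonds form, C5-C1 and N9-C6. Does anything break outright? As drawn, it does not: C5-N2 drops to a single bond, and C1-C6 is drawn triple on the left and double on the right. Look at where the new bonds go, class. C5, the diazo carbon with the trimethylsilyl group, joins C1, the terminal carbon of the alkyne. N9, the end nitrogen, joins C6, the carbon that carries the chain with the ester group. The product has a ring of five: C6, C1, C5, N2 and N9.

As drawn, from left to right, this step is a 1,3-dipolar cycloaddition of a diazo compound to an alkyne.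

The calculation locates a saddle point between the two sides, and there the reacting atoms form a ring of five atoms. That saddle point and the minima on both sides were optimised at B3LYP-D3(BJ)/def2-SVP in gas phase. Every other level you meet today is a single point on those structures. So what is open? How high is the barrier at each level? What is the reaction energy at each? How far does each value stand from the one at the geometry's own level?

Unless something else is named, an energy here is an electronic energy at B3LYP-D3(BJ)/def2-SVP in the gas phase and a barrier is counted from the separated molecules.

Begin at home, where you find a barrier of 10.5 kcal/mol at B3LYP-D3(BJ)/def2-SVP in the gas phase, in electronic energy, above the separated molecules. The first single point brings a barrier of 17.9 kcal/mol at B3LYP/6-31G(d)//B3LYP-D3(BJ)/def2-SVP in the gas phase, in electronic energy, above the separated molecules. Its partner on that basis set shows a barrier of 9.1 kcal/mol at B3LYP-D3(BJ)/6-31G(d)//B3LYP-D3(BJ)/def2-SVP in the gas phase, in electronic energy, above the separated molecules. Back on the basis set of the geometry, the next level has a barrier of 10.0 kcal/mol at PBE0-D3(BJ)/def2-SVP//B3LYP-D3(BJ)/def2-SVP in the gas phase, in electronic energy, above the separated molecules. The final two levels share a name for their functional. One of them comes with a barrier of 15.0 kcal/mol at M06-2X/6-311+G(d,p)//B3LYP-D3(BJ)/def2-SVP in the gas phase, in electronic energy, above the separated molecules. The other comes with a barrier of 17.4 kcal/mol at M06-2X/def2-TZVP//B3LYP-D3(BJ)/def2-SVP in the gas phase, in electronic energy, above the separated molecules.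

Now turn to the far end of the path. What separates the two sides? Home again, you have a reaction energy of -60.0 kcal/mol at B3LYP-D3(BJ)/def2-SVP in the gas phase, in electronic energy, between the separate, relaxed molecules of the two sides. Take the levels in the order you just used. The opening one has a reaction energy of -54.1 kcal/mol at B3LYP/6-31G(d)//B3LYP-D3(BJ)/def2-SVP in the gas phase, in electronic energy, between the separate, relaxed molecules of the two sides. Its partner has a reaction energy of -63.0 kcal/mol at B3LYP-D3(BJ)/6-31G(d)//B3LYP-D3(BJ)/def2-SVP in the gas phase, in electronic energy, between the separate, relaxed molecules of the two sides. The next one brings a reaction energy of -69.3 kcal/mol at PBE0-D3(BJ)/def2-SVP//B3LYP-D3(BJ)/def2-SVP in the gas phase, in electronic energy, between the separate, relaxed molecules of the two sides. The final pair has a reaction energy of -58.4 kcal/mol at M06-2X/6-311+G(d,p)//B3LYP-D3(BJ)/def2-SVP in the gas phase, in electronic energy, between the separate, relaxed molecules of the two sides, and then a reaction energy of -55.4 kcal/mol at M06-2X/def2-TZVP//B3LYP-D3(BJ)/def2-SVP in the gas phase, in electronic energy, between the separate, relaxed molecules of the two sides.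

What about the barrier at each level, held beside the home value? Walk the same order once more. For the opening level, with B3LYP-D3(BJ)/def2-SVP as the reference, B3LYP/6-31G(d)//B3LYP-D3(BJ)/def2-SVP gives a barrier, counted from the separated molecules, that is 7.4 kcal/mol higher, in electronic energy in the gas phase. For its partner, with B3LYP-D3(BJ)/def2-SVP as the reference, B3LYP-D3(BJ)/6-31G(d)//B3LYP-D3(BJ)/def2-SVP gives a barrier, counted from the separated molecules, that is 1.4 kcal/mol lower, in electronic energy in the gas phase. On the basis set of the geometry, with B3LYP-D3(BJ)/def2-SVP as the reference, PBE0-D3(BJ)/def2-SVP//B3LYP-D3(BJ)/def2-SVP moves the barrier, counted from the separated molecules, by no more than 0.5 kcal/mol, in electronic energy in the gas phase: the two values count as about the same. Now the final pair, where with B3LYP-D3(BJ)/def2-SVP as the reference, M06-2X/6-311+G(d,p)//B3LYP-D3(BJ)/def2-SVP gives a barrier, counted from the separated molecules, that is 4.5 kcal/mol higher, in electronic energy in the gas phase. And to close the walk, with B3LYP-D3(BJ)/def2-SVP as the reference, M06-2X/def2-TZVP//B3LYP-D3(BJ)/def2-SVP gives a barrier, counted from the separated molecules, that is 6.9 kcal/mol higher, in electronic energy in the gas phase.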